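`Cl[C:3]1=[CH:5]C[CH:7]=[CH:1]1.O=C[C:4](Cl)=[CH2:8]`

Let us draw the ring in which the bonds change, atom by atom: C5, C3, C1, C7, C8, C4, and back to C5. At the saddle point these reacting atoms form a ring of six atoms, and its shape is exo, with the aldehyde carbonyl group s-cis to the C4-C8 double bond.

The diene is `Cl[C:3]1=[CH:5]C[CH:7]=[CH:1]1`, a five-membered carbocycle with a chlorine on C3. Its partner is `O=C[C:4](Cl)=[CH2:8]`, where C4 carries both a chlorine and the aldehyde group and C8 is a methylene end. The product is `O=C[C@@:4]1(Cl)[C@H:5]2C[C@H:7]([CH:1]=[C:3]2Cl)[CH2:8]1`.

Now we read the changes off the drawings. C5-C4 forms and C7-C8 forms, and these are the two new bonds. C3-C1 rises to a double bond. C5-C3 drops to a single bond, C1-C7 drops to a single bond, and C4-C8 drops to a single bond.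

What do we want to know? How high is the saddle point above the two molecules, and how does that number depend on the level at which we ask? Before any energy goes on the board, the convention: energies are given in electronic energy at B3LYP-D3(BJ)/def2-SVP in the gas phase, unless something else is named, and a barrier is counted from the separated molecules. The structures of the saddle point and of the minima were optimised at B3LYP-D3(BJ)/def2-SVP, and every other level is a single point on those structures.

At the geometry's own level, we write down a barrier of 4.1 kcal/mol in electronic energy above the separated molecules at B3LYP-D3(BJ)/def2-SVP in the gas phase. For the whole step, the board takes a reaction energy in electronic energy between the separate, relaxed molecules of the two sides at B3LYP-D3(BJ)/def2-SVP in the gas phase that comes to -29.3 kcal/mol.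

Next we keep the name of the method and change the basis set. The single points give a barrier of 8.3 kcal/mol in electronic energy above the separated molecules at B3LYP-D3(BJ)/def2-TZVP//B3LYP-D3(BJ)/def2-SVP in the gas phase. Set against our starting level, going from B3LYP-D3(BJ)/def2-SVP to B3LYP-D3(BJ)/def2-TZVP//B3LYP-D3(BJ)/def2-SVP, in electronic energy in the gas phase, raises the barrier, counted from the separated molecules, by 4.1 kcal/mol. For the step as a whole we find a reaction energy in electronic energy between the separate, relaxed molecules of the two sides at B3LYP-D3(BJ)/def2-TZVP//B3LYP-D3(BJ)/def2-SVP in the gas phase that comes to -21.9 kcal/mol.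

Then the other way round: the basis set of the geometry, another method. What does the saddle point cost there? We obtain a barrier of 1.8 kcal/mol in electronic energy above the separated molecules at PBE0-D3(BJ)/def2-SVP//B3LYP-D3(BJ)/def2-SVP in the gas phase. Beside it stands a reaction energy in electronic energy between the separate, relaxed molecules of the two sides at PBE0-D3(BJ)/def2-SVP//B3LYP-D3(BJ)/def2-SVP in the gas phase that comes to -39.0 kcal/mol. As for the shift of the barrier, going from B3LYP-D3(BJ)/def2-SVP to PBE0-D3(BJ)/def2-SVP//B3LYP-D3(BJ)/def2-SVP, in electronic energy in the gas phase, lowers the barrier, counted from the separated molecules, by 2.4 kcal/mol. Outside that comparison, ωB97M-V/def2-TZVP, which benchmarks usually find more accurate, gives this step a barrier of 11.7 kcal/mol and a reaction energy of -31.4 kcal/mol on the same geometries.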